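On seeing `c1(c(c(no1)C)/C=C/C(/[CH:5]=[CH:2]/c1c(C)onc1C)=O)C.o1[cH:4][cH:9][cH:8][cH:3]1>>Cc1c(/C=C/C([C@H:5]2[C@H:4]3[CH:9]=[CH:8][C@H:3](O3)[C@@H:2]2c2c(noc2C)C)=O)c(C)on1`, the forecaster thought that the furan would make a poor diene because it would have to give up the stabilisation of its ring. This is a Diels-Alder reaction.

The substrate has a ketone flanked by two alkene arms, and each arm ends in a dimethylisoxazole ring. C5 sits next to the ketone carbon, and C2 carries one of those rings. C3 and C4 are the furan carbons next to oxygen. Between reactants and product, C2-C3 and C5-C4 form, C2-C5 becomes a single bond, C3-C8 and C9-C4 drop to single bonds, and C8-C9 rises to a double bond. In the product the oxygen bridges C3 and C4, and the second alkene arm stands as drawn in the substrate.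

The forecaster was shown the drawings, the bonds that change, the method and the questions, but no number. The forecaster reasoned that the ketone would activate the alkene between C2 and C5 only moderately, since its pull would be shared with the second arm. It reasoned that the ring on C2 would donate into that alkene and make it a weaker electron acceptor. The forecaster expected that ring to lose conjugation as the alkene bent. The forecaster concluded that these points argued against an easy reaction.

The forecaster then turned to the shape of the transition state. It reasoned that the ketone would make C2 the electrophilic end of the alkene. The forecaster expected the furan to donate from C3 into C2, with negative charge building on C5 and the carbonyl group. The forecaster judged that the group on C2 would temper this imbalance without reversing it. The forecaster expected a rather late transition state since the thermodynamics should be poor. It reasoned that C2-C3 should be fairly tight there and that C5-C4 should be clearly longer.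

Now to the calculation. The origin of the geometries and energies is OrbMol v2, which is a neural network potential. The potential aims to copy ωB97M-V with def2-TZVPD. A small network trained on like steps at the potential's target DFT level corrected geometries and energies alike. Gas-phase electronic energy is meant, counted from the partners' complex. The step comes out with an activation barrier of 27.5 kcal/mol. The blind forecast of 25.0 kcal/mol for the barrier was 2.5 kcal/mol too low. For the overall step the calculation gives an energy of reaction of -3.4 kcal/mol, between the two end minima. One conformer and arrangement of the partners was followed, and a lower one is not ruled out.

Next comes the transition state itself, and GFN2-xTB gave charges and Wiberg bond orders. Around the furan ring the structure has a C3-C8 bond order of 1.29 in the transition structure, a C8-C9 bond order of 1.55 and a C9-C4 bond order of 1.32. The alkene of the substrate has a C2-C5 bond order of 1.37. On the charges, the substrate has taken up electron density at the transition state, and the furan has given up electron density at the transition state.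

The bond between C2 and C3 comes with a C2-C3 bond order of 0.42 at the saddle point and a C2-C3 distance of 2.02 Å at the saddle. The guess of 2.03 Å for C2-C3 proved 0.01 Å too long. The bond between C5 and C4 comes with a C5-C4 bond order of 0.31 and a C5-C4 distance of 2.20 Å at the transition state. The forecast of 2.40 Å for C5-C4 came out 0.20 Å too long. The carbonyl group on the alkene lies under the diene (endo), and the other approach is not told here.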